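`c1ccc([C:2]#[N+:4][S-:5])cc1.Clc1ccc([C:7]#[CH:8])cc1`

The bonds that have to be made are C2-C8 and S5-C7, in the reaction `c1ccc([C:2]#[N+:4][S-:5])cc1.Clc1ccc([C:7]#[CH:8])cc1>>Clc1ccc(-[c:7]2[s:5][n:4][c:2](-c3ccccc3)[cH:8]2)cc1`. As drawn, from left to right, this step is a 1,3-dipolar cycloaddition of a nitrile sulfide to an alkyne. In the nitrile sulfide `c1ccc([C:2]#[N+:4][S-:5])cc1`, C2 is triply bonded to N4 and carries an unsubstituted phenyl ring; N4 holds the formal positive charge, and S5, the terminal atom, holds the formal negative charge. In the alkyne `Clc1ccc([C:7]#[CH:8])cc1`, the triple bond runs from C7 to C8: C8 is the terminal carbon and bears a hydrogen, while C7 bears a para-chlorophenyl ring. C2-C8 forms between the carbon end of the nitrile sulfide and the hydrogen-bearing end of the alkyne; S5-C7 forms between the sulfur end and the aryl-bearing end. The product `Clc1ccc(-[c:7]2[cH:8][c:2](-c3ccccc3)[n:4][s:5]2)cc1` is an isothiazole, a five-membered ring of three carbons, one nitrogen and one sulfur. Around that ring, N4 stands between S5 and C2, and C8, with its hydrogen, stands between C2 and C7. C2-N4 and C8-C7 are drawn there as ring bonds, each in place of a triple bond. Each of the two atoms that held a formal charge in the nitrile sulfide is neutral as drawn in the product. Every barrier is taken from the separated molecules; every barrier here is an electronic energy at B3LYP-D3(BJ)/def2-SVP; the geometries are those optimised in the gas phase, and a solvent model enters by single-point energies on them. From the gas phase to a conductor-like polarizable continuum model of acetonitrile this step's barrier goes from 6.7 kcal/mol to 9.2 kcal/mol, and the shift is +2.5 kcal/mol. With 413 steps of this class counted, the median of the shifts is +2.5 kcal/mol, and +1.9 kcal/mol to +3.8 kcal/mol is the span of eight in ten; this step, itself counted, lies within that span. For a further step that belongs to this class, the estimate of the barrier in the conductor-like model of acetonitrile is the value in the gas phase plus 2.5 kcal/mol, the margin being 1.3 kcal/mol (so far does the span reach from its median); no error of a continuum model is in that margin, only the spread of the shift; the margin of this class is larger than half of its median shift (1.3 kcal/mol against 2.5 kcal/mol): in eight of ten counted steps the barrier shifts the same way, by +1.9 kcal/mol at one end and +3.8 kcal/mol at the other. For the step at hand, 6.7 kcal/mol plus 2.5 kcal/mol gives 9.2 kcal/mol, the very value computed in the conductor-like model of acetonitrile, to the tenth; without the 2.5 kcal/mol of the rule the gap is 2.5 kcal/mol.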